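Which bonds have to be made and broken in `C[S@@:3](=O)[O:7][CH2:1][C:2](OC(F)(F)F)=[CH2:6]>>C[S@:3](=O)([CH2:6][C:2](OC(F)(F)F)=[CH2:1])=[O:7]`? C6-S3 has to form and C1-O7 has to break. As drawn, from left to right, this step is a [2,3] rearrangement of an allyl sulfinate to an allyl sulfone. On the left stands `[CH2:6]=[C:2]([CH2:1][O:7][S@@:3](C)=O)OC(F)(F)F`: S3 carries a methyl group, one doubly bonded oxygen with no label, and O7, which is singly bonded and links S3 to the allyl chain. That chain runs C1, C2, C6: C1 is a methylene carbon bound to O7, C2 is the middle carbon and carries an oxygen bearing a trifluoromethyl group, and C6 is the terminal methylene, double-bonded to C2. On the right stands `[CH2:1]=[C:2]([CH2:6][S:3](C)(=O)=[O:7])OC(F)(F)F`: S3 now carries the methyl group, two doubly bonded oxygens, one of them O7, and C6. O7-S3 rises to a double bond, and O7 has no bond to carbon any more. C6 is a methylene carbon between S3 and C2, and C6-C2 drops to a single bond. C2-C1 rises to a double bond, with C1 now the terminal methylene. At the transition state, the reacting atoms S3, O7, C1, C2 and C6 form a ring of five atoms. The two levels differ in how the energy is computed, not in the structures: the geometries are those of B3LYP-D3(BJ)/def2-SVP; by reaction energy is meant the difference between the reactant and the product, each at its lowest located minimum; all energies are electronic energies in the gas phase. From B3LYP-D3(BJ)/def2-SVP to B3LYP-D3(BJ)/def2-TZVP this step's reaction energy goes from 4.0 kcal/mol to -11.1 kcal/mol: the reaction energy shifts by -15.1 kcal/mol; the two levels give the reaction energy opposite signs. For this class (97 counted steps), the median shift is -14.5 kcal/mol and eight of ten fall between -15.4 kcal/mol and -13.2 kcal/mol; among those counted, this step lies inside that span. As to a further step of the class, the reaction energy at B3LYP-D3(BJ)/def2-TZVP is estimated as the one at B3LYP-D3(BJ)/def2-SVP less 14.5 kcal/mol, allowing 1.3 kcal/mol, that span's farthest reach from its median; it is the shift's spread that the margin measures: how near either level comes to the true value is another matter. On this step: 4.0 kcal/mol less 14.5 kcal/mol gives -10.5 kcal/mol; at B3LYP-D3(BJ)/def2-TZVP the calculation gives -11.1 kcal/mol, a gap of 0.6 kcal/mol, inside the margin.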